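Take the reaction as drawn and look at what sits on the reacting atoms: `[CH:6]#[CH:2].C[B:8](Br)[Br:3]>>C[B:8](Br)/[CH:6]=[CH:2]\[Br:3]`. What do you find on the left? C6 and C2 belong to ethyne, `[CH:6]#[CH:2]`, and each carries one hydrogen beside its partner carbon. B8 belongs to dibromo(methyl)borane, `C[B:8](Br)[Br:3]`, where it carries a methyl group and two bromines, one of them Br3. The step drawn here, read from left to right, is a haloboration of an alkyne, boron and the halogen adding to one side over four centres. Which bonds are new on the right? C6-B8 forms and C2-Br3 forms. Which bond is gone? B8-Br3 breaks, and Br3 passes from boron to C2. And what do you have in the product, `C[B:8](Br)/[CH:6]=[CH:2]\[Br:3]`? You have an alkene: C6-C2, a triple bond on the left, is a double bond here. C6 carries one hydrogen and B8, C2 carries one hydrogen and Br3, and B8 has the methyl group, the other bromine and C6 as its three partners. All energies are electronic energies in the gas phase; the geometries come from B3LYP-D3(BJ)/def2-SVP and stay the same at both levels; by reaction energy is meant the difference between the separate, relaxed molecules of the two sides. The reaction energy of this step is -26.0 kcal/mol at B3LYP-D3(BJ)/def2-SVP, -22.8 kcal/mol at B3LYP-D3(BJ)/def2-TZVP; that is a shift of +3.2 kcal/mol. Over 62 counted steps of this class, the median shift is +3.1 kcal/mol, with eight of ten between +2.4 kcal/mol and +4.0 kcal/mol; among those counted, this step lies inside that span. With a further step of this class in hand, add 3.1 kcal/mol to the value at B3LYP-D3(BJ)/def2-SVP, and the result estimates that step's reaction energy at B3LYP-D3(BJ)/def2-TZVP, with a margin of 0.9 kcal/mol, as far as that span reaches from the median; the margin tells how well the one level can stand in for the other in this class, not how accurate either is. Applied to this step, the rule turns -26.0 kcal/mol into -22.9 kcal/mol (plus 3.1 kcal/mol), where B3LYP-D3(BJ)/def2-TZVP gives -22.8 kcal/mol; the difference, 0.1 kcal/mol, is inside the margin.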